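In `N#Cc1cccc([C:8]#[N+:7][O-:3])c1` the carbon C8 carries the aryl ring, which bears a cyano group at its meta position, and C8 is joined through N7 to the terminal oxygen O3, with a formal positive charge on N7 and a negative one on O3. In `CC/[CH:5]=[CH:1]/C=O` the alkene carbon C1 bears the aldehyde group and C5 bears the ethyl group. The product `CC[C@H:5]1[O:3][N:7]=[C:8](c2cccc(C#N)c2)[C@@H:1]1C=O` is a five-membered ring. C8-C1 forms and O3-C5 forms, while C1-C5 drops to a single bond and C8-N7 drops to a double bond.

From the structures one would expect a single-stage cycloaddition. The forecaster reasoned that the aldehyde pulls electron density out of the alkene and that this should speed the attack of the dipole. It reasoned that the cyano group should make the dipole a somewhat stronger electrophile as well. The forecaster thought that the s-trans arrangement should cost the enal nothing. The barrier was therefore expected to be that of a fast addition. For the reaction energy the forecaster argued that two new sigma bonds would replace two pi bonds, so that the step should release much energy. It thought that the lost conjugation of the aldehyde with the alkene would take a small amount back.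

The reacting atoms form a ring of five atoms at the saddle point. Its height needs a convention: barriers are counted from the separated molecules; unless something else is named they are given in electronic energy, in the gas phase, at ωB97M-V/def2-TZVP//B3LYP-D3(BJ)/def2-SVP. The calculation gives a barrier of 10.0 kcal/mol in electronic energy above the separated molecules at ωB97M-V/def2-TZVP//B3LYP-D3(BJ)/def2-SVP in the gas phase. The blind forecast of 12.5 kcal/mol for the barrier in electronic energy above the separated molecules at ωB97M-V/def2-TZVP//B3LYP-D3(BJ)/def2-SVP in the gas phase was 2.5 kcal/mol too high. Across the whole step there is a reaction energy in electronic energy between the separate, relaxed molecules of the two sides at ωB97M-V/def2-TZVP//B3LYP-D3(BJ)/def2-SVP in the gas phase that comes to -47.6 kcal/mol. On this second quantity, the blind forecast of -43.0 kcal/mol for the reaction energy in electronic energy between the separate, relaxed molecules of the two sides at ωB97M-V/def2-TZVP//B3LYP-D3(BJ)/def2-SVP in the gas phase was 4.6 kcal/mol too high.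

The same saddle point can be quoted in other kinds of energy. As a start, going from electronic energy to electronic energy with zero-point energy at B3LYP-D3(BJ)/def2-SVP in the gas phase moves the barrier, counted from the separated molecules, by 0.8 kcal/mol, which counts as about the same. Next, going from electronic energy to enthalpy at B3LYP-D3(BJ)/def2-SVP in the gas phase moves the barrier, counted from the separated molecules, by 0.4 kcal/mol, which counts as about the same. The step to free energy is of another size: going from electronic energy to free energy (harmonic, 1 atm) at B3LYP-D3(BJ)/def2-SVP in the gas phase raises the barrier, counted from the separated molecules, by 14.1 kcal/mol. This leaves a barrier of 24.1 kcal/mol in free energy (harmonic, 1 atm) above the separated molecules at ωB97M-V/def2-TZVP//B3LYP-D3(BJ)/def2-SVP in the gas phase. In the treatment of low modes after Grimme, each vibration's entropy lies between that of a harmonic oscillator and that of a free rotor, the closer to the rotor the softer the vibration, while zero-point energy and enthalpy stay harmonic. With it the computed value is a barrier of 25.0 kcal/mol in free energy (low modes after Grimme, 1 atm) above the separated molecules at ωB97M-V/def2-TZVP//B3LYP-D3(BJ)/def2-SVP in the gas phase. Changing the standard state as well yields a barrier of 23.1 kcal/mol in free energy (low modes after Grimme, 1 M) above the separated molecules at ωB97M-V/def2-TZVP//B3LYP-D3(BJ)/def2-SVP in the gas phase.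

The level of theory is the remaining choice: on the geometries optimised at B3LYP-D3(BJ)/def2-SVP, the saddle point's and those of the minima on both sides, the barrier in electronic energy above the separated molecules in the gas phase comes to 5.1 kcal/mol at B3LYP-D3(BJ)/def2-SVP, 5.5 kcal/mol at PBE0-D3(BJ)/def2-SVP, 8.7 kcal/mol at PBE0-D3(BJ)/def2-TZVP, 9.0 kcal/mol at ωB97X-D/def2-SVP and 10.0 kcal/mol at ωB97M-V/def2-TZVP. Within the small basis, set against B3LYP-D3(BJ)/def2-SVP, PBE0-D3(BJ)/def2-SVP//B3LYP-D3(BJ)/def2-SVP moves the barrier, counted from the separated molecules, by 0.4 kcal/mol, which counts as about the same, both in electronic energy in the gas phase. With the other basis, set against B3LYP-D3(BJ)/def2-SVP, PBE0-D3(BJ)/def2-TZVP//B3LYP-D3(BJ)/def2-SVP raises the barrier, counted from the separated molecules, by 3.6 kcal/mol, both in electronic energy in the gas phase. Finally, set against B3LYP-D3(BJ)/def2-SVP, ωB97X-D/def2-SVP//B3LYP-D3(BJ)/def2-SVP raises the barrier, counted from the separated molecules, by 3.9 kcal/mol, both in electronic energy in the gas phase.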